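The forecaster had only the drawn structures, the list of bonds that change, and the method to be used; it saw no geometry and no energy. The reaction is `N/[C:5]([CH:9]=O)=[C:3](\O)[CH2:6]O>>O=[CH:9][CH2:6]O.N[C:5]#[C:3]O`. The reactant `N/[C:5]([CH:9]=O)=[C:3](\O)[CH2:6]O` carries an amino group and a formyl group on C5, and a hydroxyl group and a hydroxymethyl group on C3. On the product side stand two molecules, `O=[CH:9][CH2:6]O` and `N[C:5]#[C:3]O`. Between the two drawings C5-C9 breaks, C6-C3 breaks and C6-C9 forms. The four carbons C3, C5, C9 and C6 make up a ring of four atoms at the saddle point.

The forecaster reasoned that a four-centre fragmentation of this kind should be hard, because the bonding changes around such a ring could not be kept in phase. It thought that the amino and hydroxyl groups would stabilise the reactant, and that they would be poorly accommodated on the carbons of the alkyne product. The forecaster argued that the formyl group would give up its conjugation once attached to the saturated C6. The forecaster concluded that the products should lie well above the reactant, and that the transition state should therefore be late. It expected both breaking bonds to be well stretched. The forecaster pictured the loss of C5-C9 as helped by C9 becoming the aldehyde carbon of the product, and it guessed that C6-C3 would be stretched somewhat further than C5-C9. The barrier was expected to combine the cost of the four-centre ring with the cost of the unfavourable products.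

Now the geometry. The calculated saddle point shows C6-C9 at 1.87 Å and C6-C3 at 2.29 Å and C5-C9 at 1.56 Å at the transition state. For the two bonds that break, C6-C3 at the transition state, 2.29 Å, is longer than C5-C9, 1.56 Å. To judge how far each bond has changed one needs bond orders: the charges are IAO charges and the bond orders are of Wiberg's kind, in the IAO basis, at B3LYP-D3(BJ)/def2-SVP on the data set's geometries. The calculation gives a C6-C3 bond order of 0.21 at the transition state and a C5-C9 bond order of 0.81. For the bond between the two departing carbons it gives a C6-C9 bond order of 0.57. As shares of the whole change, C6-C3 has made 79% of its change in bond order, and C5-C9 has made 23% of its change in bond order. For the new bond, C6-C9 has made 58% of its change in bond order. C6-C3 is further along than C5-C9 at the transition state. Over the set, on average the three forming and breaking bonds stand at 54% of their change in bond order at the transition state. For the remaining side of the four-atom ring the calculation gives a C3-C5 bond order of 1.77.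

Then the energies, with their convention stated once: the level is B3LYP-D3/TZVP in the gas phase and the energies are given in electronic energy, unless something else is named; a barrier is counted from the reactant as the data set optimised it on its own. The energies are the RGD1 data set's own, at B3LYP-D3/TZVP; the set assigned the saddle point to this reaction with a trained classifier and reports no path followed from it at a DFT level; bond orders and charges are ours, at B3LYP-D3(BJ)/def2-SVP on the data set's geometries. The calculation gives a barrier of 106.1 kcal/mol in electronic energy at B3LYP-D3/TZVP in the gas phase (above the reactant as the data set optimised it on its own). For the two sides it gives a reaction energy of 60.6 kcal/mol in electronic energy at B3LYP-D3/TZVP in the gas phase (between the molecules of the two sides, each as the data set optimised it on its own). For the way back it gives a reverse barrier of 45.5 kcal/mol in electronic energy at B3LYP-D3/TZVP in the gas phase (above the separate products, each as the data set optimised it on its own).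

The verdicts come item by item. On the height of the climb: the blind forecast of 75.0 kcal/mol for the barrier in electronic energy at B3LYP-D3/TZVP in the gas phase (above the reactant as the data set optimised it on its own) came out 31.1 kcal/mol too low. On the bond to the hydroxymethyl carbon: the blind forecast of 2.15 Å for C6-C3 at the transition state came out 0.14 Å too short, which counts as a hit. On the bond to the formyl carbon: the forecast of 2.05 Å for C5-C9 came out 0.49 Å too long. On the look of the saddle point: the blind forecast that the transition state would be late does not hold: the saddle point is central.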